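Which bonds change in `CC(C)Oc1cccc[c:8]1[O:6][C:4](C)=[S:5]>>CC(C)Oc1cccc[c:8]1[S:5][C:4](C)=[O:6]`, and what barrier does the calculation give for this step?

C8-S5 has to form and C8-O6 has to break. The step drawn here, read from left to right, is a 1,3 shift of an aryl group from oxygen to sulfur in O-aryl thiono compounds. The reactant is a benzene ring with oxygen on two neighbouring carbons. One of these oxygens belongs to an isopropoxy group. The other is O6, which joins ring carbon C8 to the thiocarbonyl carbon C4. C8 carries no hydrogen and has two ring carbons as its other neighbours. C4 bears a methyl group and is double-bonded to S5, a terminal sulfur with no other partner. O6, C4 and S5 form a three-atom chain with the aryl group at its oxygen end. The product is a thioester: the new C8-S5 bond puts the aryl group on sulfur, C4-S5 drops to a single bond, O6-C4 rises to a double bond, and O6 is now a carbonyl oxygen bonded to C4 alone.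

Geometries from B3LYP-D3(BJ)/def2-SVP; on them electronic energies in the gas phase, barriers from the reactant at its lowest located minimum. This step's barrier reads 43.6 kcal/mol at B3LYP-D3(BJ)/def2-SVP and 41.4 kcal/mol at B3LYP-D3(BJ)/def2-TZVP, a move by -2.2 kcal/mol. Of its class 253 steps are computed alike: for them that move has a median of -2.3 kcal/mol, and eight of ten lie between -2.5 kcal/mol and -1.9 kcal/mol: this step lies inside that span. For a next step computed alike, put the B3LYP-D3(BJ)/def2-TZVP barrier at the B3LYP-D3(BJ)/def2-SVP barrier plus the class's median, allowance 0.4 kcal/mol: eight of ten or more of the counted steps lay inside. This step's own barriers, 43.6 kcal/mol at B3LYP-D3(BJ)/def2-SVP and 41.4 kcal/mol at B3LYP-D3(BJ)/def2-TZVP, differ by 2.2 kcal/mol; once the median is added the distance is 0.1 kcal/mol (the sum: 41.3 kcal/mol): within the allowance. This step belongs to the 253 steps counted.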